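On seeing the structures, the forecaster thought of a cycloaddition in which a three-nitrogen unit adds across a ring double bond. The molecules come first: partner A is `C[Si](C)(C)[N:9]=[N+:5]=[N-:4]`, which bears N4, N5 and N9, and partner B is `[CH:7]1=[CH:6]C1`, which bears C6 and C7. In partner A a trimethylsilyl group sits on N9, N5 is the middle nitrogen, and N4 is the open end of the chain. Partner B is a ring of three carbons with its double bond between C6 and C7. In the product `C[Si](C)(C)[N:9]1[N:5]=[N:4][C@@H:7]2C[C@@H:6]21` two bonds are new. N9-C6 forms and N4-C7 forms, so a ring of five atoms is closed and shares the C6-C7 edge with the three-membered ring.

The forecaster reasoned that the double bond of the small ring would be exceptionally reactive toward the nitrogen chain. It expected the barrier to lie below that of an ordinary alkene. The electronic part of the climb was expected to be small, and the remainder was thought to be the price of bringing two free molecules together. For the geometry, the forecaster mistook the open nitrogen end for the more nucleophilic one, which in an azide is the substituted nitrogen, and argued that the silyl-bearing end should be the less ready to bond. The bond from N4 was therefore expected to be the further developed and the shorter of the two, and the bond from N9 was expected to be somewhat longer. The forecaster judged that the symmetric alkene would keep this difference moderate. A reactive alkene and a strongly favourable reaction should, in the forecaster's view, place the saddle point early, with both new bonds still long.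

The optimised saddle point is a ring of five reacting atoms: N9, N5, N4, C7 and C6. On the silyl-bearing side the structure has N9-C6 measuring 2.17 Å at the transition state. For this contact, the forecast of 2.32 Å for N9-C6 came out 0.15 Å too long, which counts as a hit. At the open end of the chain the geometry shows N4-C7 measuring 2.22 Å. The forecast of 2.18 Å for N4-C7 came out 0.04 Å too short, which counts as a hit. Both distances can be set against the finished ring, which has N9-C6 measuring 1.44 Å at the product end of the path and N4-C7 measuring 1.44 Å.

How far has the bonding come at this point? A convention is needed for that question: charges are IAO charges and bond orders are Wiberg bond orders in the IAO basis, at B3LYP-D3(BJ)/def2-SVP. By this count, the bond order of N9-C6 at the transition state, 0.30, and that of N4-C7, 0.30, are about the same. Within the two partners the calculation finds C6-C7 with a bond order of 1.59 at the transition state and N9-N5 with a bond order of 1.48. As a share of the whole change, the two forming bonds have made 28% of their change in bond order on average. Concerning the place of the saddle point on the path, the blind forecast that the transition state would be early holds: the saddle point is early.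

The energies come next, and their convention is this: unless something else is named, an energy here is a free energy (harmonic, 1 atm) at ωB97M-V/def2-TZVP on geometries from B3LYP-D3(BJ)/def2-SVP in the gas phase, and a barrier is counted from the separated molecules. Bending the two molecules into their saddle-point shapes has a price, and the electronic distortion energy of partner A at B3LYP-D3(BJ)/def2-SVP in the gas phase, 17.8 kcal/mol, is larger than that of partner B, 6.3 kcal/mol. Against that cost stands an electronic interaction energy of -13.2 kcal/mol between the two distorted partners at the transition state at B3LYP-D3(BJ)/def2-SVP in the gas phase. The step as a whole has a reaction energy of -33.2 kcal/mol in free energy (harmonic, 1 atm) between the separate, relaxed molecules of the two sides at ωB97M-V/def2-TZVP//B3LYP-D3(BJ)/def2-SVP in the gas phase. The climb itself comes out as a 28.9 kcal/mol barrier in free energy (harmonic, 1 atm) above the separated molecules at ωB97M-V/def2-TZVP//B3LYP-D3(BJ)/def2-SVP in the gas phase. On this height, the blind forecast of 21.0 kcal/mol for the barrier in free energy (harmonic, 1 atm) above the separated molecules at ωB97M-V/def2-TZVP//B3LYP-D3(BJ)/def2-SVP in the gas phase came out 7.9 kcal/mol too low.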